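How far apart do two calculations put the barrier of this step, and what do I allow for on a next step of its class?

Let us start from the groups at the reacting atoms in `CC[CH:2]=[C:1]=O.BrC=[C:7]=[O:6]>>CC[C@H:2]1[C:1](=O)[O:6]/[C:7]1=C/Br`. As drawn, from left to right, this step is a [2+2] cycloaddition of two ketenes to a 4-alkylidene beta-lactone (the diketene type).

The left-hand molecule, `CC[CH:2]=[C:1]=O`, is ethylketene. Its C2 bears an ethyl group and a hydrogen and is doubly bonded to C1, and C1 is doubly bonded in turn to an oxygen that carries no label. The right-hand molecule, `[O:6]=[C:7]=CBr`, is bromoketene. Its C7 is doubly bonded to O6 and also doubly bonded to a carbon that bears the bromine and a hydrogen. That carbon stands next to the reacting atoms, and its double bond to C7 is drawn on both sides of the arrow.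

So the left-hand molecule reacts through its carbon-carbon double bond, and the right-hand molecule through its carbon-oxygen double bond. Two bonds form. C2-C7 is a new carbon-carbon bond between the two molecules, and C1-O6 is a new carbon-oxygen bond between them. C2-C1 drops to a single bond, and C7-O6 drops to a single bond. No atom leaves.

What is new in `CC[C@H:2]1[C:1](=O)[O:6]/[C:7]1=C/Br` is a four-membered ring of C2, C1, O6 and C7. In that ring C2 bears the ethyl group and its hydrogen, C1 carries its oxygen as a carbonyl group outside the ring, O6 links C1 to C7, and C7 has an exocyclic double bond to the carbon that bears the bromine. The drawing marks a configuration at C2 and at that exocyclic double bond.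

Both barriers are electronic energies in the gas phase, counted from the separated molecules, on geometries from B3LYP-D3(BJ)/def2-SVP. 14.5 kcal/mol at B3LYP-D3(BJ)/def2-SVP, 15.6 kcal/mol at ωB97M-V/def2-TZVP: this step's barrier moves by +1.1 kcal/mol between the two. Of its class 266 steps are computed alike: for them that move has a median of +2.4 kcal/mol, and eight of ten lie between +0.7 kcal/mol and +3.4 kcal/mol: this step lies inside that span. What to allow for on a next step of this class computed alike: 1.7 kcal/mol around the barrier at B3LYP-D3(BJ)/def2-SVP with the class's median added, as in eight of ten or more of these steps. On this step itself 14.5 kcal/mol with the median added gives 16.9 kcal/mol, 1.3 kcal/mol from the 15.6 kcal/mol at ωB97M-V/def2-TZVP: within that allowance.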